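`CCC(=O)c1ccc([C:6]#[N+:4][S-:7])cc1.[CH:3]#[CH:5]>>CCC(=O)c1ccc(-[c:6]2[n:4][s:7][cH:5][cH:3]2)cc1`

`COCc1ccc([C:6]#[N+:4][S-:7])cc1.[CH:3]#[CH:5]>>COCc1ccc(-[c:6]2[n:4][s:7][cH:5][cH:3]2)cc1`

The pair shown is made of two reactions of a single class: each time, from left to right as drawn, a 1,3-dipolar cycloaddition of a nitrile sulfide to an alkyne.

What stays the same in both reactions is the reacting part. On the left-hand side of each stand two separate molecules: acetylene, with its carbons C3 and C5, and a benzene ring that carries the nitrile sulfide group, the chain C6, N4, S7, attached to the ring through C6. The drawing puts a formal plus charge on N4 and a formal minus charge on S7. On the right-hand side of each stands one molecule, and those formal charges are gone. Two bonds form, the same two in both reactions: C6-C3 and S7-C5. C6-N4 and C3-C5, both drawn triple on the left, are drawn as ring bonds on the right. The product of each reaction has a new five-membered ring of three carbons, one nitrogen and one sulfur, with the nitrogen and the sulfur bonded to each other.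

The one group that is changed stands on the benzene ring, on the carbon opposite the one that bears C6. In the propanoyl member it is the propanoyl group, bonded to the ring through its carbonyl carbon. In the methoxymethyl member it is the methoxymethyl group, bonded to the ring through its methylene carbon. Relative to the atoms whose bonds change, this group sits further off, on both sides of each reaction.

A difference of 1.0 kcal/mol or less is too close to call; above that, the lower reaction energy is the more negative or less positive one; the same structures, those optimised in the gas phase, are used in both media; one definition serves both members: right-hand side less left-hand side, taken between the separate, relaxed molecules of the two sides; what is compared throughout is the electronic reaction energy at B3LYP-D3(BJ)/def2-SVP.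

The propanoyl member's reaction energy in the gas phase amounts to -83.1 kcal/mol, the methoxymethyl member's to -82.2 kcal/mol; with a difference of 0.9 kcal/mol no lower member is named.

In a conductor-like polarizable continuum model of acetonitrile the propanoyl member shows a reaction energy of -79.8 kcal/mol, the methoxymethyl member one of -78.5 kcal/mol; the propanoyl member's reaction energy is the lower of the two, by 1.3 kcal/mol.

The difference, the methoxymethyl member's reaction energy less the propanoyl member's, is what a formal exchange would cost or give: the methoxymethyl member's reaction forwards together with the propanoyl member's backwards.

The propanoyl member's reaction energy shifts by +3.3 kcal/mol between the gas phase and the conductor-like model of acetonitrile; the methoxymethyl member's shifts by +3.7 kcal/mol; the difference was +0.9 kcal/mol and becomes +1.3 kcal/mol: a change of 0.4 kcal/mol.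

For 363 counted pairs from 281 reactions of the class, a reaction energy shifts by 3.5 kcal/mol in the median, a difference by 0.4 kcal/mol (sizes only); eight in ten differences change by 1.0 kcal/mol at most; of 186 pairs with a lower member in the gas phase, that member is still the lower in the conductor-like model of acetonitrile in 168, the other one in 6, and the call is too close in 12; this pair is one of the pairs counted for the class.

For a pair of the class that was not counted, take the difference in the conductor-like model of acetonitrile to be its value in the gas phase: within 1.0 kcal/mol of that value eight times out of ten; the lower member stays the lower in 168 of 186 pairs that can be ranked; for a single reaction energy the median shift is 3.5 kcal/mol: at least twice a difference's 0.4 kcal/mol; the counts compare one setting with the other and give no verdict on the continuum model.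

The rule, applied to this pair, misses by 0.4 kcal/mol, within the 1.0 kcal/mol allowed; the call is too close in the gas phase; in the conductor-like model of acetonitrile the lower reaction energy belongs to the propanoyl member.

How often such an estimate holds was counted on some computed cases of the class; for further cases it may hold less often.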